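Let us start with what stands on the board. One partner, `[CH2:5]=[CH:6][C:4](=[O:9])c1ccco1`, is a vinyl ketone: the carbonyl carbon C4 carries a furan ring on one side and the vinyl group on the other, C6 next to the carbonyl and C5 as the unsubstituted methylene end. O9 is the carbonyl oxygen. The other partner, `[CH:2]1=[CH:8]CC1`, is a four-membered carbocycle whose one double bond joins C2 and C8. In the product, `[CH:6]1=[C:4](c2ccco2)[O:9][C@@H:2]2CC[C@@H:8]2[CH2:5]1`, C5-C8 forms and O9-C2 forms, so a ring containing oxygen is fused onto the four-membered ring. Within the ketone, C5-C6 drops to a single bond, C6-C4 rises to a double bond, and C4-O9 drops to a single bond. In the small ring, C8-C2 drops to a single bond. The reacting atoms form a ring of six at the transition state, and the arrangement is exo.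

What would one say from the drawing alone? The forecaster reasoned that C5 is the electrophilic end of the ketone and that the ring alkene would interact chiefly with it. It therefore expected the carbon-carbon bond to change before the carbon-oxygen bond. The forecaster pictured both bonds forming through a single saddle point, so the path should show no intermediate. The forecaster argued that two neutral partners and a strongly exothermic reaction should put the transition state early. For the barrier, the forecaster thought that an unactivated ketone partner would count against the reactivity of the small ring.

Now we walk the path. Two conventions before any number: what follows is electronic energy at B3LYP-D3(BJ)/def2-SVP in the gas phase wherever nothing else is named, with each barrier counted from the complex of the two partners. Also, the bond orders are of Wiberg's kind, in the IAO basis and the charges are IAO charges.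

We look at the middle of the stretch and ask where the two new contacts stand: 50% into the stretch of the path in which the bonds change, the electronic energy at B3LYP-D3(BJ)/def2-SVP in the gas phase stands at 20.1 kcal/mol above the complex of the two partners; C5-C8 is 1.98 Å long (bond order 0.55), O9-C2 is 2.12 Å long (0.35). Where does the top of the climb lie on the same scale? By the calculation, the transition state comes at 44% of the stretch of the path in which the bonds change. On the position of that top: the blind forecast that the transition state would be early holds: judged by how far the bond changes have come, the transition state is early.

Next we ask about each new bond by itself. For the carbon-carbon contact, C5-C8 is half changed at 47% of the stretch of the path in which the bonds change. For the oxygen contact, O9-C2 is half changed at 59% of that stretch. As to the sequence, the blind forecast that C5-C8 would change before O9-C2 along the path has the numbers leaning its way: they put C5-C8 ahead, though not by enough on every measure for a firm call.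

Then we go to the product end and look at the same two bonds again: 98% into the stretch of the path in which the bonds change, the electronic energy at B3LYP-D3(BJ)/def2-SVP in the gas phase stands at 17.8 kcal/mol below the complex of the two partners; C5-C8 is 1.55 Å long (bond order 0.97), O9-C2 is 1.59 Å long (0.85). The blind forecast that the path would run in one stage holds: the path runs in one stage.

What remains is the height of the climb. The calculation gives a 20.9 kcal/mol barrier in electronic energy above the complex of the two partners at B3LYP-D3(BJ)/def2-SVP in the gas phase. On the same geometries, the second level yields a 25.5 kcal/mol barrier in electronic energy above the complex of the two partners at ωB97M-V/def2-TZVP//B3LYP-D3(BJ)/def2-SVP in the gas phase. Concerning the height, the blind forecast of 24.0 kcal/mol for the barrier in electronic energy above the complex of the two partners at B3LYP-D3(BJ)/def2-SVP in the gas phase came out 3.1 kcal/mol too high.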